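At the reactant end of the path no bond has started to change, and the structures can be read as drawn: `C[Si](C)(C)C[NH2+:4][BH3-:1].O=[C:3]=[O:9]>>C[Si](C)(C)C[NH:4][BH2:1].O=[CH:3][OH:9]`.

Start with the left side. N4 carries B1, a methylene carbon and two hydrogens, one of them named H4. The methylene carbon leads on to a silicon atom with three methyl groups. B1 carries three hydrogens, one of them named H1. As drawn, N4 has a formal positive charge and B1 a formal negative one. In the second molecule, C3 is doubly bonded to O9 and to a second oxygen.

As drawn, from left to right, this step is a transfer of two hydrogens from an amine borane to carbon dioxide.

Then the right side. The former H1 is now bonded to C3 and the former H4 to O9, so two bonds form, H1-C3 and H4-O9, and two break, B1-H1 and H4-N4. C3-O9 drops to a single bond. The formal charges on N4 and B1 are gone from the drawing, while B1 and N4 stay joined. The other two hydrogens on B1 and the other hydrogen on N4 stay where they are drawn, and the silicon atom, its three methyl groups and the methylene carbon are the same on both sides.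

The path itself comes next. What follows is electronic energy at B3LYP-D3(BJ)/def2-SVP in the gas phase wherever nothing else is named, with each barrier counted from the complex of the two partners. Bond orders are Wiberg bond orders in the IAO basis.

H1 is the atom shared by B1-H1 and H1-C3, and H4 is the atom shared by H4-N4 and H4-O9. What do these four bonds look like on the way to the transition state? At 23% of the stretch of the path in which the bonds change the electronic energy at B3LYP-D3(BJ)/def2-SVP in the gas phase is 14.2 kcal/mol above the complex of the two partners, with H4-O9 at 1.61 Å (bond order 0.11), H1-C3 at 1.63 Å (0.19), H4-N4 at 1.04 Å (0.77), B1-H1 at 1.27 Å (0.75).

Where does the transition state lie? The transition state comes at 50% of the stretch of the path in which the bonds change. The path runs in one stage.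

And what do H4 and H1 have around them at that place? At 50% of the stretch of the path in which the bonds change the electronic energy at B3LYP-D3(BJ)/def2-SVP in the gas phase is 21.7 kcal/mol above the complex of the two partners, with H4-O9 at 1.25 Å (bond order 0.39), H1-C3 at 1.23 Å (0.61), H4-N4 at 1.24 Å (0.48), B1-H1 at 1.56 Å (0.31).

How far have the four bonds come there, taken by bond order? The four forming and breaking bonds have made 58% of their change in bond order at the transition state, on average: by that measure (under 40% early, over 60% late) it is central; where it lies on the way, in per cent of the stretch, is another measure.

How high is the climb from the complex? The calculation finds a barrier of 21.7 kcal/mol in electronic energy above the complex of the two partners at B3LYP-D3(BJ)/def2-SVP in the gas phase. Beside it stands a barrier of 27.2 kcal/mol in electronic energy above the complex of the two partners at ωB97M-V/def2-TZVP//B3LYP-D3(BJ)/def2-SVP in the gas phase.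

Past the transition state, take up H4 and H1 once more, now with O9 and C3 as their partners: at 97% of the stretch of the path in which the bonds change the electronic energy at B3LYP-D3(BJ)/def2-SVP in the gas phase is 9.1 kcal/mol above the complex of the two partners, with H4-O9 at 0.99 Å (bond order 0.76), H1-C3 at 1.12 Å (0.85), H4-N4 at 1.83 Å (0.09), B1-H1 at 1.99 Å (0.06). The point at 97% of that stretch is not the path's end: its energy stands 5.9 kcal/mol above the minimum at the product end of the path. The calculation gives a reaction energy of 3.2 kcal/mol in electronic energy between the minima at the two ends of the path at B3LYP-D3(BJ)/def2-SVP in the gas phase.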